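`N#CC[C:7](CC#N)=[O+:1][O-:8].CC(C)(C)[OH:6]`

Two bonds have to be made and one broken: C7-O6 and O8-H6 form and O6-H6 breaks, in the reaction `N#CC[C:7](CC#N)=[O+:1][O-:8].CC(C)(C)[OH:6]>>CC(C)(C)[O:6][C:7](CC#N)(CC#N)[O:1][OH:8]`. As drawn, from left to right, this step is an addition of the O-H bond of a single water or alcohol molecule across a carbonyl oxide, computed in the gas phase.

On the left stands the carbonyl oxide `N#CC[C:7](CC#N)=[O+:1][O-:8]`. Its carbon C7 carries two identical arms, each a methylene group ending in a cyano group, and is joined by a drawn double bond to O1, which bears the formal positive charge. O1 is joined in turn to the terminal oxygen O8, which bears the formal negative charge. The partner is the alcohol `CC(C)(C)[OH:6]`, whose oxygen O6 carries the hydrogen H6 and a carbon with three methyl groups.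

The product `CC(C)(C)[O:6][C:7](CC#N)(CC#N)[O:1][OH:8]` has no formal charges. C7 there has four single bonds, to the two arms, to O6 and to O1, and C7-O1 drops to a single bond. O1 stays bonded to O8, and O8 now carries the former H6. The two arms on C7 and the three methyl groups are drawn alike on both sides. So H6 has to pass from O6 to O8, and O6 has to gain C7 as a new partner. The drawing alone leaves open where on the path the transition state lies and how the bonds move relative to one another.

For what comes next, here the level is B3LYP-D3(BJ)/def2-SVP in the gas phase, energies are told in electronic energy and a barrier is measured from the complex of the two partners, save where something else is named. By bond order is meant the Wiberg bond order in the IAO basis, by charge the IAO charge. The atoms to watch along the path are the four that the changing bonds connect. For C7, O6, H6 and O8, once 2% of the stretch of the path in which the bonds change lies behind, the electronic energy at B3LYP-D3(BJ)/def2-SVP in the gas phase has come to 5.6 kcal/mol above the complex of the two partners; C7-O6 measures 2.34 Å (bond order 0.11), O8-H6 measures 1.79 Å (0.11), O6-H6 measures 0.99 Å (0.77).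

Where does the transition state lie? The transition state is reached at 43% of the stretch of the path in which the bonds change. For its height the calculation gives a 9.2 kcal/mol barrier at B3LYP-D3(BJ)/def2-SVP in the gas phase, in electronic energy, above the complex of the two partners, and beside it stands a 7.9 kcal/mol barrier at ωB97M-V/def2-TZVP//B3LYP-D3(BJ)/def2-SVP in the gas phase, in electronic energy, above the complex of the two partners.

How far have the three bonds come at that point? Early or late is judged here by the bond orders: on average the three forming and breaking bonds have come 29% of their way at the transition state (early under 40%, late over 60%), which makes it early; the place on the way, in per cent of the stretch, is a second measure. Of O8-H6 and O6-H6, which stands further along at the transition state? O8-H6 and O6-H6 are about equally far along at the transition state.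

Do O8-H6 and O6-H6 change together or one after the other? Along the path O8-H6 and O6-H6 change together. Along the path the bonds change in one stage. Where in the stretch does each of the three bonds reach its midpoint? In the calculation, C7-O6 is half changed at 50% of the stretch of the path in which the bonds change, O8-H6 is half changed at 51% of that stretch, and O6-H6 is half changed at 51% of that stretch.

Then, for the same atoms C7, O6, H6 and O8, once 96% of the stretch of the path in which the bonds change lies behind, the electronic energy at B3LYP-D3(BJ)/def2-SVP in the gas phase has come to 22.1 kcal/mol below the complex of the two partners; C7-O6 measures 1.43 Å (bond order 0.96), O8-H6 measures 0.98 Å (0.80), O6-H6 measures 1.83 Å (0.07). The point at 96% of that stretch is not the path's end: its energy stands 7.9 kcal/mol above the minimum at the product end of the path. The step as a whole has a reaction energy of -30.0 kcal/mol at B3LYP-D3(BJ)/def2-SVP in the gas phase, in electronic energy, between the minima at the two ends of the path.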